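The forecaster could see the structures, the bonds that change, the level and the medium, and it could see no number of the calculation. The drawing was this: `CC(C)(C)[C:7](=[O:9])/[CH:5]=[CH:2]\[O:3][SiH3:8]>>CC(C)(C)/[C:7]([O:9][SiH3:8])=[CH:5]/[CH:2]=[O:3]`.

Read the left side along the chain. C7 carries the tert-butyl group and the carbonyl oxygen O9, C5 and C2 are joined by a double bond, and O3 on C2 holds the silyl group through Si8. Silicon carries three hydrogens besides that oxygen. The right side has the same skeleton, with the silyl group on O9, a double bond between C7 and C5, and C2 now the carbon of an aldehyde with O3 as its oxygen. So O9-Si8 forms and O3-Si8 breaks. Along the chain, C7-C5 rises to a double bond and C2-O3 rises to a double bond, while O9-C7 drops to a single bond and C5-C2 drops to a single bond. As drawn, from left to right, this step is a 1,5-shift of a silyl group between the two oxygens of a silyl enol ether of a 1,3-dicarbonyl compound.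

From the structures one would expect the silicon to bridge both oxygens, and the forecaster pictured it partly bonded to each at once. The forecaster expected silicon to take five neighbours readily. It expected the silicon-oxygen bond to be strong enough for the partial bonds to keep their stabilisation at the saddle point. It reasoned that the smallest possible silyl group should help keep the barrier down, and it guessed a figure for the barrier on that reasoning. The forecaster judged the two ends of the chain unequal but expected only a slight lean of the saddle point. It expected the two partial bonds to silicon to come out close in length, and it guessed a value for each. The forecaster concluded that the transition state should be central.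

Now to the computed path. The level is ωB97M-V/def2-TZVP//B3LYP-D3(BJ)/def2-SVP in the gas phase, the energies are given in electronic energy and a barrier is counted from the minimum at the reactant end of the path, unless something else is named. The path runs in one stage, and the saddle point carries a single imaginary frequency of 266i cm-1. The medium is a further question. Going from the gas phase to the SMD (solvation model based on density) continuum model of toluene at B3LYP-D3(BJ)/def2-SVP, in electronic energy, moves the barrier, counted from the reactant at its lowest located minimum, by 0.6 kcal/mol: the two values count as about the same. Going from the gas phase to the SMD (solvation model based on density) continuum model of acetonitrile at B3LYP-D3(BJ)/def2-SVP, in electronic energy, lowers the barrier, counted from the reactant at its lowest located minimum, by 1.6 kcal/mol. Next comes the height of the climb itself. Keeping the structures of the saddle point and of the minima on both sides as B3LYP-D3(BJ)/def2-SVP gave them, the barrier in electronic energy above the minimum at the reactant end of the path in the gas phase is 4.8 kcal/mol at B3LYP-D3(BJ)/def2-SVP, 5.2 kcal/mol at B3LYP-D3(BJ)/def2-TZVP, 4.4 kcal/mol at M06-2X/6-31G(d), 5.1 kcal/mol at ωB97X-D/def2-SVP and 4.8 kcal/mol at ωB97M-V/def2-TZVP. The blind forecast of 19.0 kcal/mol for the barrier in electronic energy above the minimum at the reactant end of the path at ωB97M-V/def2-TZVP//B3LYP-D3(BJ)/def2-SVP in the gas phase lies 14.2 kcal/mol over the calculated value. The step as a whole comes with a reaction energy of 0.0 kcal/mol between the minima at the two ends of the path, in electronic energy at ωB97M-V/def2-TZVP//B3LYP-D3(BJ)/def2-SVP in the gas phase.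

The geometry of the moving silyl group is the next thing to read. The group starts out held by O3-Si8 measuring 1.73 Å at the reactant end of the path. At the saddle point the optimised structure has O3-Si8 measuring 1.90 Å at the transition state. The forecast of 1.97 Å for O3-Si8 is 0.07 Å longer than the calculated value and counts as a hit. On the other oxygen the same structure has O9-Si8 measuring 1.90 Å. The forecast of 1.93 Å for O9-Si8 is 0.03 Å longer than the calculated value and counts as a hit. O9-Si8 at the transition state, 1.90 Å, and O3-Si8, 1.90 Å, are about the same. The group ends up held by O9-Si8 measuring 1.72 Å at the product end of the path.

How far has each bond come? For this question, by bond order is meant the Wiberg bond order in the IAO basis, by charge the IAO charge, at B3LYP-D3(BJ)/def2-SVP. The saddle point shows O9-Si8 with a bond order of 0.47 at the transition state and O3-Si8 with a bond order of 0.47. Along the carbon chain it shows C7-C5 with a bond order of 1.34 and C5-C2 with a bond order of 1.40. The two carbon-oxygen bonds stand as C2-O3 with a bond order of 1.43 and O9-C7 with a bond order of 1.40. The charge at silicon runs from 0.86 e on Si8 at the reactant end of the path to 0.85 e on Si8 at the transition state. The oxygen that lets go runs from -0.51 e on O3 at the reactant end of the path to -0.45 e on O3 at the transition state. The oxygen that receives the silyl group runs from -0.45 e on O9 at the reactant end of the path to -0.47 e on O9 at the transition state. The motion across the saddle point can be read as well: O9-Si8 makes up 46% of the stretching of the two forming and breaking bonds in the imaginary mode, and O3-Si8 makes up 54% of the stretching of the two forming and breaking bonds in the imaginary mode. O9-Si8 has made 59% of its change in bond order at the transition state, and O3-Si8 has made 39% of its change in bond order. The two forming and breaking bonds have made 49% of their change in bond order on average. The blind forecast that the transition state would be central holds: the transition state is central.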